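The first thought on seeing these structures would be to ask which bonds must trade partners. The step is drawn as `[H]/N=[CH:2]/[C:8](C)(C)C.N[OH:9]>>C[CH:8](C)C.[H]/N=[CH:2]/[O:9]N`. Partner A is `N[OH:9]`, which bears H9 and O9, and partner B is `[H]/N=[CH:2]/[C:8](C)(C)C`, which bears C2 and C8. The labels fix the bookkeeping: C2 is the imine carbon and carries C8, the central carbon of the tert-butyl group, while O9 is the oxygen of hydroxylamine and bears H9. C8-C2 and H9-O9 break, C8-H9 and C2-O9 form, so the imine carbon ends up attached to O9 and C8 leaves with H9 as isobutane.

The forecaster pictured an exchange across four atoms in one concerted, roughly square arrangement. It reasoned that such a cyclic array of electrons would be orbitally disfavoured. The forecaster argued that the costly feature would be the migration of a tertiary carbon. C8 would have to turn pyramidal and stay bonded to C2 and H9 at once, in a geometry expected to be electronically poor. The forecaster held that the migrating carbon should be unable to spread charge the way a hydrogen or an unsaturated group would, but was mistaken about hydrogen, which unlike a tertiary carbon has no substituents to spread charge over. The forecaster thought that the imine nitrogen could lend some help as C2 took on carbocation character. The oxygen of hydroxylamine was thought to be a decent nucleophile. The forecaster concluded that breaking a carbon-carbon bond to a tertiary alkyl group with no radical or ionic assistance would dominate the cost of the step. For the transition state, the forecaster expected the new carbon-oxygen bond to be still long and the breaking carbon-carbon bond to be stretched. The forecaster reasoned that forming and breaking would progress to comparable extents, and that the transition state would sit centrally.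

The energies come next. Energies are given in electronic energy at ωB97M-V/def2-TZVP//B3LYP-D3(BJ)/def2-SVP in the gas phase, unless something else is named, and a barrier is counted from the separated molecules. The overall balance of the step is a reaction energy in electronic energy between the separate, relaxed molecules of the two sides at ωB97M-V/def2-TZVP//B3LYP-D3(BJ)/def2-SVP in the gas phase that comes to -4.4 kcal/mol. For the climb, one computed figure is a barrier of 76.0 kcal/mol in electronic energy above the separated molecules at B3LYP-D3(BJ)/def2-SVP in the gas phase. The reference figure is a barrier of 86.0 kcal/mol in electronic energy above the separated molecules at ωB97M-V/def2-TZVP//B3LYP-D3(BJ)/def2-SVP in the gas phase. The blind forecast of 68.0 kcal/mol for the barrier in electronic energy above the separated molecules at ωB97M-V/def2-TZVP//B3LYP-D3(BJ)/def2-SVP in the gas phase was 18.0 kcal/mol too low.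

Each molecule has to change shape to reach the transition state. The electronic distortion energy of partner A at B3LYP-D3(BJ)/def2-SVP in the gas phase, 51.3 kcal/mol, and that of partner B, 50.5 kcal/mol, are about the same. Between the deformed molecules, the calculation places an electronic interaction energy of -25.7 kcal/mol between the two distorted partners at the transition state at B3LYP-D3(BJ)/def2-SVP in the gas phase. As for the frontier orbitals, the gap from the HOMO of partner A to the LUMO of partner B at B3LYP-D3(BJ)/def2-SVP, 6.8 eV, is smaller than the gap from the HOMO of partner B to the LUMO of partner A at B3LYP-D3(BJ)/def2-SVP, 8.6 eV.

The geometry of the saddle point is the next question. The new carbon-oxygen bond appears in the optimised structure with a C2-O9 distance of 2.00 Å at the transition state, set against a C2-O9 distance of 1.36 Å at the product end of the path. The blind forecast of 1.95 Å for C2-O9 at the transition state was 0.05 Å too short, which counts as a hit. On the carbon-carbon side, the computed path runs from a C8-C2 distance of 1.52 Å at the reactant end of the path to a C8-C2 distance of 2.12 Å at the transition state. Concerning this length, the forecast of 2.20 Å for C8-C2 was 0.08 Å too long, which counts as a hit. The hydrogen in transit stands between its two heavy atoms, with an H9-O9 distance of 1.44 Å and a C8-H9 distance of 1.39 Å.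

Changes in bonding need a measure: by bond order is meant the Wiberg bond order in the IAO basis, by charge the IAO charge, at B3LYP-D3(BJ)/def2-SVP. On the breaking side, H9-O9 has covered 74% of the way to its product bond order at the transition state, and C8-C2 has covered 66% of the way to its product bond order. On the forming side, C8-H9 has covered 34% of the way to its product bond order, and C2-O9 has covered 27% of the way to its product bond order. By this measure breaking runs ahead of forming, against the forecaster's guess that they would progress to comparable extents. On average the four forming and breaking bonds stand at 50% of their change in bond order, with a synchronicity of 0.74 at the transition state. The path has a single stage. The blind forecast that the transition state would be central holds: the transition state is central.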